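The reaction as drawn, `COC(=O)[C@@H]1[C@@H]([N+](=O)[O-])[C@:1]2(C)[N:3]=[CH:5][C@H:8]1[N:2]=[N:6]2>>COC(=O)[C@@H]1[C@@H]([N+](=O)[O-])[C:1](C)=[N:3][CH:5]=[CH:8]1.[N:2]#[N:6]`, carries a methyl group on C1 and a hydrogen on C8, and each of these two carbons has a substituted neighbour: the ring carbon joined to C1 bears a nitro group and a hydrogen, and the ring carbon joined to C8 bears a methyl ester group and a hydrogen. The step drawn here, read from left to right, is a retro-Diels-Alder loss of dinitrogen from the bridged adduct of an azine and an alkene or allene. The reactant `COC(=O)[C@H]1[C@H:8]2[CH:5]=[N:3][C@:1](C)([N:6]=[N:2]2)[C@@H]1[N+](=O)[O-]` is a bicyclic molecule with C1 and C8 as its bridgeheads. Three bridges of two atoms each connect them: N3 and C5, joined by a double bond, with N3 on C1 and C5 on C8; N6 and N2, joined by a double bond, with N6 on C1 and N2 on C8; and the two substituted carbons, bonded to each other by a single bond. Two bonds break, C1-N6 and N2-C8, and they release the nitrogen bridge as dinitrogen, `[N:2]#[N:6]`, in which N6-N2 is a triple bond. In the remaining ring, C1-N3 rises to a double bond, C8-C5 rises to a double bond and C5-N3 drops to a single bond. That ring, `COC(=O)[C@H]1[CH:8]=[CH:5][N:3]=[C:1](C)[C@@H]1[N+](=O)[O-]`, has six members, one of them nitrogen: the methyl group now stands on a doubly bonded carbon, and C8 bears its hydrogen within a new carbon-carbon double bond. Measured from the reactant at its lowest located minimum, the two barriers share one level, B3LYP-D3(BJ)/def2-SVP in the gas phase, which also gave geometries and harmonic frequencies; in this class one molecule passes through the saddle point. A barrier with zero-point energy is the electronic barrier plus the change in the energy that vibrations retain at absolute zero. -1.8 kcal/mol: that is the correction of this step, whose barrier is 6.1 kcal/mol in electronic energy and 4.3 kcal/mol with zero-point energy. Four in five corrections among 562 counted steps of this class fall between -2.0 kcal/mol and -1.7 kcal/mol; the median is -1.9 kcal/mol; the step told here lies inside that range. The rule to carry over: electronic barrier less 1.9 kcal/mol gives the barrier with zero-point energy, within 0.2 kcal/mol for at least four in five counted steps. For this step the median correction gives 4.2 kcal/mol, the computed barrier 4.3 kcal/mol: a gap of 0.1 kcal/mol, inside the margin.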